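How high is the barrier for this step, `Fc1c(F)c(F)c([C@@H:3]([CH2:6][CH:1]=[CH2:9])[CH:7]=[CH2:5])c(F)c1F>>Fc1c(F)c(F)c(/[CH:3]=[CH:7]\[CH2:5][CH2:9][CH:1]=[CH2:6])c(F)c1F`, and what does its transition state look like?

The forecaster thought the pentafluorophenyl ring on C3 would matter in two ways. Before we follow that thought, let us read the drawing slowly, as you would at your desk. C3 carries the ring and two arms of carbon. Start at C9 and walk through C1 and C6 to C3, then on through C7 to C5. Those six carbons are the ones to watch, and the two ends of that walk, C9 and C5, are the atoms that meet. Reading from left to right, C9-C5 forms and C6-C3 breaks. In the same step C1-C6 rises to a double bond, C3-C7 rises to a double bond, C9-C1 drops to a single bond and C7-C5 drops to a single bond. The product is one open chain running C3, C7, C5, C9, C1, C6, with the ring at the C3 end and a terminal double bond at the C6 end. As drawn, from left to right, this step is a Cope rearrangement.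

Now back to those two ways. The forecaster reasoned that C3 would carry radical-like character once its bond to C6 was partly broken. The ring should spread that character out, and the five fluorines should damp this help only slightly. The forecaster expected a barrier below that of the unsubstituted parent for that reason. The forecaster also reasoned that C6-C3 would stretch further than C9-C5 would shorten, because stretching at C3 would build the benzylic character. The forecaster expected C6-C3 to be the longer of the two distances at the saddle point. The product should be a styrene-type alkene conjugated with the ring, so the forecaster expected an exothermic step. The forecaster concluded that the transition state would be early.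

Those were the expectations. Let us turn to the calculation now, and take the energies before the geometry. Here the level is M06-2X/def2-TZVP//B3LYP-D3(BJ)/def2-SVP in the gas phase, energies are told in electronic energy and a barrier is measured from the reactant at its lowest located minimum, save where something else is named. Start with the surroundings of the molecule. Going from the gas phase to the SMD (solvation model based on density) continuum model of acetonitrile at B3LYP-D3(BJ)/def2-SVP, in electronic energy, moves the barrier, counted from the reactant at its lowest located minimum, by 0.6 kcal/mol: the two values count as about the same. Going from the gas phase to the SMD (solvation model based on density) continuum model of toluene at B3LYP-D3(BJ)/def2-SVP, in electronic energy, moves the barrier, counted from the reactant at its lowest located minimum, by 0.4 kcal/mol: the two values count as about the same. Next comes the height of the climb itself, read at several levels. The barrier in electronic energy above the reactant at its lowest located minimum in the gas phase, always with the saddle point and the minima on both sides as optimised at B3LYP-D3(BJ)/def2-SVP, comes to 34.0 kcal/mol at B3LYP-D3(BJ)/def2-SVP, 33.3 kcal/mol at B3LYP-D3(BJ)/6-31G(d), 42.2 kcal/mol at ωB97X-D/def2-SVP, 42.5 kcal/mol at ωB97X-D/def2-TZVP and 39.1 kcal/mol at M06-2X/def2-TZVP. The blind forecast of 27.0 kcal/mol for the barrier in electronic energy above the reactant at its lowest located minimum at M06-2X/def2-TZVP//B3LYP-D3(BJ)/def2-SVP in the gas phase lies 12.1 kcal/mol under the calculated value. For the two ends of the path, the calculation gives a reaction energy that comes to -1.9 kcal/mol between the reactant and the product, each at its lowest located minimum, in electronic energy at M06-2X/def2-TZVP//B3LYP-D3(BJ)/def2-SVP in the gas phase.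

On to the geometry, which you can picture as you go. The six reacting atoms form a ring at the transition state, and its shape is a chair. For the new bond, the optimised structures have a C9-C5 distance of 1.55 Å at the product end of the path and a C9-C5 distance of 2.21 Å at the transition state. The forecast of 2.05 Å for C9-C5 is 0.16 Å shorter than the calculated value. The other bond shows a C6-C3 distance of 1.55 Å at the reactant end of the path and a C6-C3 distance of 2.13 Å at the transition state. The forecast of 2.25 Å for C6-C3 is 0.12 Å longer than the calculated value and counts as a hit. Put the two side by side: C6-C3 at the transition state, 2.13 Å, is shorter than C9-C5, 2.21 Å. The forecast that C6-C3 would be the longer of the two does not hold.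

One more thing to settle is the look of the path as a whole. Along the path the bonds change in one stage. By bond order is meant the Wiberg bond order in the IAO basis, by charge the IAO charge, at B3LYP-D3(BJ)/def2-SVP. How far have the bonds come by the saddle point? The computed structure has a bond order of 0.37 for C9-C5 at the transition state and a bond order of 0.45 for C6-C3. Through C1 the calculation shows a bond order of 1.41 for C1-C6 and a bond order of 1.51 for C9-C1. Through C7 there stand a bond order of 1.35 for C3-C7 and a bond order of 1.54 for C7-C5. C9-C5 has covered 38% of the way to its product bond order, and C6-C3 has covered 54% of the way to its product bond order. The two forming and breaking bonds have made 46% of their change in bond order on average. The blind forecast that the transition state would be early does not hold: the saddle point is central.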